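Both paths start from the same two molecules and end in the same kind of ring. One molecule is `CC(=O)[N-:5][N+:4](C)=[CH2:9]`. C9 is a methylene end double-bonded to N4, N4 carries a methyl group and the formal plus charge, and N5 beside it carries an acetyl group and the formal minus charge. The other molecule is `COC(=O)C[C:3]#[CH:6]`. C6 is the terminal alkyne carbon with its hydrogen, and C3 is the substituted one, joined to the methylene that leads to the methyl ester group. The ring takes C9, N4 and N5 from one molecule and C3 and C6 from the other. Each product is a five-membered ring with its two nitrogens bonded to each other. In both products C9-N4 drops to a single bond and C3-C6 drops from a triple to a double bond.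

The fork lies in which alkyne carbon meets which end. One pairing is drawn as `CC(=O)[N-:5][N+:4](C)=[CH2:9].COC(=O)C[C:3]#[CH:6]>>COC(=O)C[C:3]1=[CH:6][N:5](C(C)=O)[N:4](C)[CH2:9]1`, the substituted carbon at carbon path: C9-C3 and N5-C6 form. The other pairing is drawn as `CC(=O)[N-:5][N+:4](C)=[CH2:9].COC(=O)C[C:3]#[CH:6]>>COC(=O)C[C:3]1=[CH:6][CH2:9][N:4](C)[N:5]1C(C)=O`, the substituted carbon at nitrogen path: C9-C6 and N5-C3 form. That is the whole difference between the two rings: the ester arm stands on a carbon bonded to C9 in one and to N5 in the other.

So I have open questions. How long are the new bonds at each transition state? How high is each barrier? Do the two new bonds on a path come along evenly? I go path by path.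

I take the pairing of C9 with C3 now. The optimised structure has 2.29 Å for C9-C3 and 2.25 Å for N5-C6 at the transition state of the substituted carbon at carbon path. Now I turn to the pairing of C9 with C6. Here the calculation finds 2.10 Å for C9-C6 and 2.44 Å for N5-C3 at the transition state of the substituted carbon at nitrogen path.

Next, the energies of those two saddle points. I fix the convention: unless the sentence names something else, read every energy as electronic energy at ωB97M-V/def2-TZVP on geometries from B3LYP-D3(BJ)/def2-SVP in the gas phase and every barrier as measured from the separated molecules. Set side by side, the barrier in electronic energy above the separated molecules at ωB97M-V/def2-TZVP//B3LYP-D3(BJ)/def2-SVP in the gas phase on the substituted carbon at nitrogen path, 11.7 kcal/mol, and that on the substituted carbon at carbon path, 11.1 kcal/mol, are about the same. The barrier in electronic energy above the separated molecules at ωB97M-V/def2-TZVP//B3LYP-D3(BJ)/def2-SVP in the gas phase of the substituted carbon at carbon path and that of the substituted carbon at nitrogen path lie 0.6 kcal/mol apart, which counts as about the same. Where does that leave the fork? The substituted carbon at carbon path and the substituted carbon at nitrogen path lie too close to name a winner. I write that down and move on. What about the two products at the far end? The reaction energy in electronic energy between the separate, relaxed molecules of the two sides at ωB97M-V/def2-TZVP//B3LYP-D3(BJ)/def2-SVP in the gas phase on the substituted carbon at nitrogen path, -66.5 kcal/mol, and that on the substituted carbon at carbon path, -66.0 kcal/mol, are about the same.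

Now the two saddle points themselves, one question at a time. I settle the terms: charges are IAO charges and bond orders are Wiberg bond orders in the IAO basis, at B3LYP-D3(BJ)/def2-SVP. How do the two new bonds compare on each path? At the transition state of the substituted carbon at carbon path, C9-C3 and N5-C6 are about equally far along. At the transition state of the substituted carbon at nitrogen path, C9-C6 is further along than N5-C3. Where do the saddle points stand along the way? The transition state is early in both paths.

Then the charges. N5 began as the formal minus end of its molecule. How much of that does it hold at each saddle point? The charge on N5 at the transition state of the substituted carbon at nitrogen path, -0.35 e, is more negative than that at the transition state of the substituted carbon at carbon path, -0.31 e. And the two alkyne carbons? The calculation has -0.09 e on C3 at the transition state of the substituted carbon at carbon path and -0.17 e on C6. The other path has 0.02 e on C3 at the transition state of the substituted carbon at nitrogen path and -0.24 e on C6.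

One last comparison of the two barriers: the barrier in electronic energy above the separated molecules at B3LYP-D3(BJ)/def2-SVP in the gas phase on the substituted carbon at nitrogen path, 4.2 kcal/mol, is lower than that on the substituted carbon at carbon path, 5.4 kcal/mol.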